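You begin with the groups on the reacting atoms, read straight off the drawing: `[H]/N=[C:2](/N)[N+:5](=[C:7](C)C)[CH2-:9]>>[H]/N=[C:2](/N)[CH2:9][N:5]=[C:7](C)C`. What changes in this step is this: a carbon-carbon bond forms and a carbon-nitrogen bond breaks; the class of this step holds steps that start from one molecule, taken from a public data set and computed anew, that share one pattern of such changes with it. The class takes in which changing bonds share an atom and leaves out all else in a structure; in size the members go up to 10 non-hydrogen atoms. So what do you see at C2? Besides N5, it carries two nitrogen groups: an imine nitrogen with its hydrogen, double-bonded to C2, and an amino group. And at N5? This atom bears the formal positive charge and has three partners: C2, C9 and, by a double bond, C7. C7 carries two methyl groups. C9 is a methylene end with the formal negative charge, and N5 is its one neighbour among the heavy atoms. The molecule is neutral overall, with its two formal charges on adjacent atoms. How far apart are C2 and C9 as drawn? Each is bonded to N5, so one atom stands between them. Which bonds change? C9-C2 forms, joining the methylene end to the carbon with the two nitrogen groups, and C2-N5 breaks. What is new in the product? It has the C9-C2 bond; C9 is now a methylene group between C2 and N5, N5 is a neutral imine nitrogen with two partners, and both formal charges are gone. On geometries from B3LYP-D3(BJ)/def2-SVP throughout: electronic energies in the gas phase, with barriers from the minimum at the reactant end of the path. 30.8 kcal/mol at M06-2X/def2-TZVP, 31.0 kcal/mol at ωB97M-V/def2-TZVP: this step's barrier moves by +0.2 kcal/mol between the two. The 155 steps of its class computed alike show -0.4 kcal/mol in the median for that change, eight of ten between -1.3 kcal/mol and +1.2 kcal/mol: this step lies inside that span. The class's median move is small, -0.4 kcal/mol, so it is the allowance that counts; for a next step of this class computed alike, add the class's median to its barrier at M06-2X/def2-TZVP and allow 1.6 kcal/mol either way for the barrier at ωB97M-V/def2-TZVP: in the class itself that held for eight of ten or more of the steps. This step's own two misses: 0.2 kcal/mol with nothing added, 0.6 kcal/mol with the median added (30.4 kcal/mol against 31.0 kcal/mol); the second is within the allowance; on this step the median added makes the miss larger, not smaller. This step belongs to the 155 steps counted.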